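Let's start with the bonds, and keep the drawing in front of you: `COC(=O)[CH:2]=[N+:4]=[N-:5].C/[N:8]=[CH:1]/CC(F)(F)F>>COC(=O)[C@H:2]1[N:4]=[N:5][N:8](C)[C@H:1]1CC(F)(F)F`. Two bonds form here, C2-C1 and N5-N8. Does anything break? Nothing does, as drawn: C2-N4 drops to a single bond, and C1-N8 drops to a single bond. As drawn, from left to right, this step is a 1,3-dipolar cycloaddition of a diazo compound to an imine.

Now read the atoms. C2 carries the ester group, and N4 stands between C2 and N5, with a formal plus on N4 and a formal minus on N5. C1 is the imine carbon, with the trifluoromethyl group one carbon away, and N8 is the imine nitrogen, with its methyl group. In the product those formal charges are gone, and C2, N4, N5, N8 and C1 make up a five-membered ring.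

Here are the questions for today. How high is the saddle point between these two ends? And when someone quotes you "the barrier", counted from where, and with which method?

We need a convention before any number: what follows is electronic energy at ωB97M-V/def2-TZVP on geometries from B3LYP-D3(BJ)/def2-SVP in the gas phase wherever nothing else is named, with each barrier counted from the separated molecules. Then the saddle point has a barrier in electronic energy above the separated molecules at ωB97M-V/def2-TZVP//B3LYP-D3(BJ)/def2-SVP in the gas phase that comes to 23.5 kcal/mol.

Is that the barrier, then? It depends on the zero. Two partners can sit in a complex at the reactant end of the path, and that minimum is a starting point of its own. Move the zero there, and the saddle point has a barrier in electronic energy above the complex of the two partners at ωB97M-V/def2-TZVP//B3LYP-D3(BJ)/def2-SVP in the gas phase that comes to 28.4 kcal/mol.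

How far apart do these two zeros lie? Let's ask that with the method that made the geometries. Counted from the complex of the two partners the barrier in electronic energy at B3LYP-D3(BJ)/def2-SVP in the gas phase is 7.7 kcal/mol higher than counted from the separated molecules. The depth of the complex is no sharp number here: in a double-zeta basis close partners borrow each other's basis functions, and that lowers both the complex and the transition state by a few kcal/mol against the separated molecules.

Now change the other thing. Leave every geometry as it stands and swap the method behind the energy. What happens to the count from the separated molecules? The barrier in electronic energy above the separated molecules in the gas phase, always with the saddle point and the minima on both sides as optimised at B3LYP-D3(BJ)/def2-SVP, comes to 19.8 kcal/mol at B3LYP-D3(BJ)/def2-SVP, 18.9 kcal/mol at PBE0-D3(BJ)/def2-SVP, 26.2 kcal/mol at ωB97X-D/def2-TZVP and 23.5 kcal/mol at ωB97M-V/def2-TZVP. Take the method of the geometries as your reference. Against that reference, going from B3LYP-D3(BJ)/def2-SVP to PBE0-D3(BJ)/def2-SVP//B3LYP-D3(BJ)/def2-SVP, in electronic energy in the gas phase, moves the barrier, counted from the separated molecules, by 0.9 kcal/mol, which counts as about the same. The other comparison comes out differently: going from B3LYP-D3(BJ)/def2-SVP to ωB97X-D/def2-TZVP//B3LYP-D3(BJ)/def2-SVP, in electronic energy in the gas phase, raises the barrier, counted from the separated molecules, by 6.4 kcal/mol.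

Where does the step lead, once the ring is closed? The step has a reaction energy of -10.2 kcal/mol in electronic energy between the minima at the two ends of the path at B3LYP-D3(BJ)/def2-SVP in the gas phase. It also has a reaction energy of -14.3 kcal/mol in electronic energy between the minima at the two ends of the path at ωB97M-V/def2-TZVP//B3LYP-D3(BJ)/def2-SVP in the gas phase.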